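`O=c1o[cH:2][cH:8][cH:3][cH:4]1.Cc1ccc([CH:7]=[CH2:1])cc1`

Question: what does exchanging the 4-methylphenyl group on C7 for a trifluoromethyl group do to the barrier and to the transition state of this cycloaddition?

Answer: In `O=c1o[cH:2][cH:8][cH:3][cH:4]1.Cc1ccc([CH:7]=[CH2:1])cc1>>Cc1ccc([C@H:7]2[C@@H:4]3C(=O)O[C@@H:2]([CH:8]=[CH:3]3)[CH2:1]2)cc1`, C7 carries the 4-methylphenyl group and C1 is the methylene end of the alkene. On the ring of `O=c1[cH:4][cH:3][cH:8][cH:2]o1`, C2 carries the ring oxygen and C4 stands next to the lactone carbonyl. C4-C7 forms and C2-C1 forms. In the same step C3-C8 rises to a double bond, while C4-C3, C8-C2 and C7-C1 each drop to a single bond. The second member starts from `[CH2:1]=[CH:7]C(F)(F)F`, with the trifluoromethyl group in the same place. The change sits directly on C7, an atom that gains a bond.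

The forecaster reasoned that the pyrone would be an electron-poor diene with C2 as its most electrophilic end. It judged that a group pushing electron density into the alkene should suit the pairing of C1 with C2. The forecaster expected the 4-methylphenyl group to do this by conjugation with the alkene, and it thought that the group should also stabilise any charge or radical character at C7. The trifluoromethyl group was thought to be the opposite kind of substituent, strongly withdrawing and unable to conjugate. The forecaster argued that such an alkene would pair poorly with the pyrone and would leave C7 without that help. The forecaster concluded that the 4-methylphenyl member would have the lower barrier, and it guessed a definite size for the gap.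

Barriers are counted from the separated molecules; unless something else is named they are given in electronic energy, in the gas phase, at ωB97M-V/def2-TZVP//B3LYP-D3(BJ)/def2-SVP. On the order of the two barriers, the blind forecast that the 4-methylphenyl member would have the lower barrier holds: the barrier in electronic energy above the separated molecules at ωB97M-V/def2-TZVP//B3LYP-D3(BJ)/def2-SVP in the gas phase for the trifluoromethyl member, 19.3 kcal/mol, is higher than that for the 4-methylphenyl member, 18.0 kcal/mol. The blind forecast of 4.0 kcal/mol for the gap by which the 4-methylphenyl member would lie below the other, both barriers taken in electronic energy above the separated molecules at ωB97M-V/def2-TZVP//B3LYP-D3(BJ)/def2-SVP in the gas phase, came out 2.7 kcal/mol too large. Across the change of group, the barrier in electronic energy above the separated molecules at ωB97M-V/def2-TZVP//B3LYP-D3(BJ)/def2-SVP in the gas phase of the trifluoromethyl member lies 1.3 kcal/mol above that of the 4-methylphenyl member. For comparison, the barrier in electronic energy above the separated molecules at B3LYP-D3(BJ)/def2-SVP in the gas phase for the 4-methylphenyl member, 13.3 kcal/mol, is lower than that for the trifluoromethyl member, 14.4 kcal/mol.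

The group sits on C7. The bond to ask about next is C4-C7, the one that C7 gains. Bond orders are Wiberg bond orders in the IAO basis, at B3LYP-D3(BJ)/def2-SVP. At this bond, C4-C7 at the transition state of the 4-methylphenyl member, 2.51 Å, is longer than that bond at the transition state of the trifluoromethyl member, 2.29 Å, and the share of its change in bond order that C4-C7 has made at the transition state of the 4-methylphenyl member, 27%, is smaller than that at the transition state of the trifluoromethyl member, 35%. The other bond to examine is C2-C1, at the methylene end. Here C2-C1 at the transition state of the 4-methylphenyl member, 1.98 Å, is shorter than that bond at the transition state of the trifluoromethyl member, 2.13 Å, and the share of its change in bond order that C2-C1 has made at the transition state of the 4-methylphenyl member, 52%, is larger than that at the transition state of the trifluoromethyl member, 42%.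

Within each member the two bonds can be set side by side. In the 4-methylphenyl member, C2-C1 at the transition state of the 4-methylphenyl member, 1.98 Å, is shorter than C4-C7, 2.51 Å, and at the transition state of the 4-methylphenyl member, C4-C7 is less advanced than C2-C1. For the trifluoromethyl member, C2-C1 at the transition state of the trifluoromethyl member, 2.13 Å, is shorter than C4-C7, 2.29 Å. The transition state is early in both members.

Where the step ends is the next question. With the product reached, the reaction energy in electronic energy between the separate, relaxed molecules of the two sides at ωB97M-V/def2-TZVP//B3LYP-D3(BJ)/def2-SVP in the gas phase for the 4-methylphenyl member, -29.1 kcal/mol, is higher than that for the trifluoromethyl member, -32.7 kcal/mol.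

Does the barrier go along with the C2-C1 distance at the transition state in this pair?

In this pair the lower barrier in electronic energy above the separated molecules at ωB97M-V/def2-TZVP//B3LYP-D3(BJ)/def2-SVP in the gas phase goes with the shorter C2-C1 distance at the transition state.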